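At the reactant end of the path two separate molecules lie side by side. One is `[CH:1]#[N+:6][NH-:3]`, a chain of three heavy atoms in which C1 is drawn with a triple bond to the positively charged N6, and N6 carries the negatively charged N3. The other is the acrylate `COC(=O)[CH:4]=[CH2:7]`, whose double bond C4-C7 joins the carbon that bears the ester group, C4, to the terminal methylene carbon C7. The product `COC(=O)[C@H:4]1[CH:1]=[N:6][NH:3][CH2:7]1` is a ring of five atoms, and the drawn structures show what it takes to make it. C1-C4 forms and N3-C7 forms. C1-N6 drops to a double bond, and C4-C7 drops to a single bond. The formal charges on N6 and N3 are gone in the product, and the ester group remains on C4 as a substituent of the new ring. The whole change reads `[CH:1]#[N+:6][NH-:3].COC(=O)[CH:4]=[CH2:7]>>COC(=O)[C@H:4]1[CH:1]=[N:6][NH:3][CH2:7]1`.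

Several things are left open by the drawings. Where on the path does the energy reach its top, and how high is that top? How long are the two new bonds there, and what are their bond orders? Do the two ring-closing bonds change one by one, or as a pair?

Two conventions come in at this place. For the energies, the level is B3LYP-D3(BJ)/def2-SVP in the gas phase and the energies are given in electronic energy, unless something else is named; a barrier is counted from the complex of the two partners. For the bonding, bond orders are Wiberg bond orders in the IAO basis.

The five reacting atoms C1, N6, N3, C7 and C4 form a ring of five atoms at the transition state, and the acrylate is s-cis there. The quantities to look at in this ring are the two separations that close it, one between carbon atoms and one between nitrogen and carbon. In the calculation, at 38% of the stretch of the path in which the bonds change the electronic energy at B3LYP-D3(BJ)/def2-SVP in the gas phase is 9.4 kcal/mol above the complex of the two partners, with C1-C4 at 2.39 Å (bond order 0.22), N3-C7 at 2.28 Å (0.28). This point is the top of the path, and the climb to it is a 9.4 kcal/mol barrier in electronic energy above the complex of the two partners at B3LYP-D3(BJ)/def2-SVP in the gas phase. A single-point energy on the same geometries yields a 9.1 kcal/mol barrier in electronic energy above the complex of the two partners at ωB97M-V/def2-TZVP//B3LYP-D3(BJ)/def2-SVP in the gas phase.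

Beyond the top the same two contacts remain the thing to watch, now on the product side, together with the energy relative to the starting complex. Further on, at 77% of the stretch of the path in which the bonds change the electronic energy at B3LYP-D3(BJ)/def2-SVP in the gas phase is 15.8 kcal/mol below the complex of the two partners, with C1-C4 at 1.91 Å (bond order 0.74), N3-C7 at 1.84 Å (0.78).

What remains is the question of sequence for the two ring-closing bonds. The computed bond orders settle it: along the path N3-C7 and C1-C4 change together.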